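Faced with `COC(=O)[C@@:4]12[C@](C)(SC)C[C@@H:5]([CH:9]=[N:2]1)[N:7]=[N:1]2>>COC(=O)[C:4]1=[N:2][CH:9]=[CH:5]C[C@@]1(C)SC.[N:7]#[N:1]`, the forecaster judged the bridgehead carbons C4 and C5 to be unequal. The step drawn here, read from left to right, is a retro-Diels-Alder loss of dinitrogen from the bicyclic adduct of an azine and an alkene.

Reading the drawing first, for my own later use: three two-atom links join C4 and C5. They are the imine unit of N2 and C9, the azo unit of N1 and N7, and a saturated link of a quaternary carbon and a methylene. C4 also carries the ester group, and the quaternary carbon next to it carries a methyl group and a methylthio group. C5 carries one hydrogen. In the drawing, C4-N1 and N7-C5 break, and N1-N7 leaves as the triple bond of dinitrogen. C4-N2 rises to a double bond, C5-C9 rises to a double bond, and C9-N2 drops to a single bond. What stays behind is a six-membered ring holding the ester group, the methyl group and the methylthio group.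

Now the forecaster's line of thought. The forecaster reasoned that a partial break at C4 would leave a centre helped by both the ester group and the lone pair on N2. It reasoned that C5 would have only the C9-N2 imine to spread any radical or cationic character into. From this it expected C4-N1 to be clearly the longer of the two breaking bonds at the transition state, with both stretched well past their reactant lengths. The forecaster argued that conjugation in the forming diene and the ester group at the bridgehead should bring the barrier down somewhat from that of an unsubstituted parent. The forecaster reasoned that the diene would only be beginning to flatten while the carbon-nitrogen bonds were well on the way to breaking, and it concluded that the transition state would be central.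

Now to the calculation, one item at a time. For the energies in these notes, barriers are counted from the minimum at the reactant end of the path; unless something else is named they are given in electronic energy, in the gas phase, at ωB97M-V/def2-TZVP//B3LYP-D3(BJ)/def2-SVP. Getting dinitrogen out of the bicycle takes an 8.8 kcal/mol barrier in electronic energy above the minimum at the reactant end of the path at ωB97M-V/def2-TZVP//B3LYP-D3(BJ)/def2-SVP in the gas phase. The blind forecast of 32.0 kcal/mol for the barrier in electronic energy above the minimum at the reactant end of the path at ωB97M-V/def2-TZVP//B3LYP-D3(BJ)/def2-SVP in the gas phase lies 23.2 kcal/mol over the calculated value. The step as a whole comes to a reaction energy of -40.2 kcal/mol in electronic energy between the minima at the two ends of the path at ωB97M-V/def2-TZVP//B3LYP-D3(BJ)/def2-SVP in the gas phase.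

Next, the geometry, starting with the bond at the ester carbon. The path takes it from C4-N1 at 1.53 Å at the reactant end of the path to C4-N1 at 1.81 Å at the transition state. The forecast of 2.18 Å for C4-N1 is 0.37 Å longer than the calculated value. The bond at C5 goes from N7-C5 at 1.52 Å at the reactant end of the path to N7-C5 at 1.80 Å at the transition state. The forecast of 1.98 Å for N7-C5 is 0.18 Å longer than the calculated value. Side by side at the saddle point, C4-N1 at the transition state, 1.81 Å, and N7-C5, 1.80 Å, are about the same.

Lengths alone leave the electrons out, so bond orders and charges come next. For these, the bond orders are of Wiberg's kind, in the IAO basis and the charges are IAO charges, at B3LYP-D3(BJ)/def2-SVP. The two breaking bonds stand at C4-N1 with a bond order of 0.57 at the transition state and N7-C5 with a bond order of 0.60. The ring bonds show C4-N2 with a bond order of 1.24, C9-N2 with a bond order of 1.59 and C5-C9 with a bond order of 1.22. The departing nitrogen pair shows N1-N7 with a bond order of 2.32. Charges at the ester end of the bridge run from C4 with a charge of 0.12 e at the reactant end of the path to C4 with a charge of 0.11 e at the transition state. At the other bridgehead they run from C5 with a charge of -0.08 e at the reactant end of the path to C5 with a charge of -0.09 e at the transition state.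

What does the path look like as a whole? Along the path the bonds change in one stage, and along the path C4-N1 and N7-C5 change together. C4-N1 and N7-C5 are about equally far along at the transition state. Bond by bond, C4-N1 has made 36% of its change in bond order at the transition state, and N7-C5 has made 35% of its change in bond order. Where on the path, then, does the saddle point sit? The two breaking bonds have made 36% of their change in bond order on average. The blind forecast that the transition state would be central does not hold: this is an early transition state.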